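`C[CH:8](C)[CH:3]=O.N[CH:6]=[O:5]`

An isopropyl group sits on the aldehyde carbon C3 and an amino group on the amide carbon C6 in `C[CH:8](C)[CH:3]=O.N[CH:6]=[O:5]>>C[CH:8](C)[CH:6](N)[O:5][CH:3]=O`. The class of this step gathers steps that start from two molecules, drawn from a public data set and recomputed alike, in each of which, as here, a carbon-carbon bond forms, a carbon-oxygen bond forms, a carbon-carbon bond breaks and a carbon-oxygen double bond becomes a single bond. For the class it counts which bonds change and which of them share an atom, nothing else in the molecules; no member has more than 10 non-hydrogen atoms. One molecule is isobutyraldehyde: C3 bears one hydrogen and a doubly bonded oxygen, and its neighbour C8 is a methine carbon with two methyl groups. The other is formamide, in which C6 bears one hydrogen, the amino nitrogen and the doubly bonded oxygen O5. The oxygen on C3 carries no label in the reaction and is a different atom from O5, which comes from formamide. The C8-C3 bond breaks, which detaches the isopropyl group from the aldehyde carbon. The C8-C6 bond forms, and this attaches that group to the amide carbon. The C6-O5 bond drops to a single bond, and the C3-O5 bond forms. At the saddle point, C8, C6, O5 and C3 make up a ring of four atoms. The product is a formate ester: C6 now bears the isopropyl group, the amino group, one hydrogen and O5, and O5 links it to the formyl carbon C3. Both barriers are electronic energies in the gas phase, counted from the separated molecules, on geometries from B3LYP-D3(BJ)/def2-SVP. This step's barrier reads 63.7 kcal/mol at B3LYP-D3(BJ)/def2-SVP and 68.3 kcal/mol at ωB97M-V/def2-TZVP, a move by +4.6 kcal/mol. Eight of ten of the 73 steps of its class computed alike show a move between +2.1 kcal/mol and +5.8 kcal/mol, with a median of +3.8 kcal/mol: this step lies inside that span. The rule to carry over to a next step of this class computed alike: barrier at B3LYP-D3(BJ)/def2-SVP plus the class's median gives the barrier at ωB97M-V/def2-TZVP, within 2.0 kcal/mol for eight of ten or more of the steps counted. Taken as it is, this step's barrier at B3LYP-D3(BJ)/def2-SVP misses the one at ωB97M-V/def2-TZVP by 4.6 kcal/mol; the sum with the median, 67.5 kcal/mol, is 0.8 kcal/mol off, within the allowance. The 73 steps counted include this step.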